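Look at the groups around the reacting atoms in `CO[C@H]1C[C@@H:1]2[N:8]=[N:5][C@@:7]1(C)[N:2]=[N:9]2>>CO[C@H]1C[CH:1]=[N:8][N:5]=[C:7]1C.[N:9]#[N:2]`: C7 bears a methyl group, C1 bears a hydrogen, and the ring carbon next to C7 bears a methoxy group and a hydrogen. The step drawn here, read from left to right, is a retro-Diels-Alder loss of dinitrogen from the bicyclic adduct of an azine and an alkene. What does the reactant look like? It is a bicycle with C1 and C7 as its bridgeheads, and three bridges of two atoms each run between them. One bridge is N8 and N5, joined by a double bond. A second is N2 and N9, also joined by a double bond, with N2 on C7 and N9 on C1. The third is all carbon: a methylene group on C1, then the methoxy-bearing carbon on C7. Which bonds break? C7-N2 breaks and C1-N9 breaks, and you lose N2 and N9 as dinitrogen, a separate molecule with a triple bond between the two nitrogens. What is new in the six-membered ring that remains? C1 now bears a hydrogen and a double bond to N8, C7 a methyl group and a double bond to N5, and N8-N5 drops to a single bond. Both barriers are electronic energies in the gas phase, counted from the reactant at its lowest located minimum, on geometries from B3LYP-D3(BJ)/def2-SVP. The barrier of this step: 8.8 kcal/mol at B3LYP-D3(BJ)/def2-SVP; 7.5 kcal/mol at B3LYP-D3(BJ)/def2-TZVP; the move, -1.3 kcal/mol. For that change the class's median is -1.3 kcal/mol over 376 steps computed alike; eight of ten lie between -1.5 kcal/mol and -1.1 kcal/mol; this step lies inside that span. What carries over to a next step computed alike is the barrier at B3LYP-D3(BJ)/def2-SVP plus the class's median, with an allowance of 0.2 kcal/mol, as an estimate of the barrier at B3LYP-D3(BJ)/def2-TZVP: of the steps counted, eight of ten or more bear that out. For this step the sum of 8.8 kcal/mol and the median is 7.5 kcal/mol; the barrier at B3LYP-D3(BJ)/def2-TZVP is 7.5 kcal/mol, 0.0 kcal/mol away, within the allowance; without the median the distance is 1.3 kcal/mol. This step belongs to the 376 steps counted.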